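`C[C:7]#[N+:9][N-:1][C:5](c1ccc(Br)cc1)=[O:8]`

Let us start with the groups: a methyl group sits on C7, a bromophenyl group sits on C5, and the whole step stands on the board as `C[C:7]#[N+:9][N-:1][C:5](c1ccc(Br)cc1)=[O:8]>>C[c:7]1[n:9][n:1][c:5](-c2ccc(Br)cc2)[o:8]1`. On the left, C7 is triple-bonded to N9, which bears a formal positive charge. N9 is joined to N1, which bears a formal negative charge. N1 is joined to C5, and C5 holds O8 as its carbonyl oxygen.

The step drawn here, read from left to right, is a ring closure of an N-acyl nitrile imine to a 1,3,4-oxadiazole.

The product on the right is a ring of five atoms. Walking round it, we meet C7, N9, N1, C5 and O8. One bond has to form, and that is C7-O8. C5-O8 drops to a single bond, and N1-C5 gains double-bond character. C7-N9 is drawn triple on the left and sits in the ring on the right.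

So we have some open questions for the board. How close are C7 and O8 when the system stands at the top of the path? What has happened by then to the bonds around them? Does charge shift on either end of the new bond? And how much energy does all of this take?

Let us take the distance. The optimised saddle-point structure has C7-O8 at 2.31 Å at the transition state, while the finished ring has C7-O8 at 1.36 Å at the product end of the path.

By bond order is meant the Wiberg bond order in the IAO basis, by charge the IAO charge, at B3LYP-D3(BJ)/def2-SVP.

How far has the new bond come at the saddle point? Here we find a C7-O8 bond order of 0.21 at the transition state, and C7-O8 stands at 16% of its change in bond order. What about the bonds around it? The same structure carries an N1-C5 bond order of 1.22, a C7-N9 bond order of 2.26 and a C5-O8 bond order of 1.59. Placing this point along the path, the saddle point is early, and the path has a single stage.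

Now the two ends of the new bond. At the carbon end, the calculation has 0.11 e on C7 at the reactant end of the path and 0.19 e on C7 at the transition state. At the oxygen end, we read -0.49 e on O8 at the reactant end of the path and -0.48 e on O8 at the transition state.

That leaves the energy: how high is the climb, and where does the step end?

What follows is electronic energy at ωB97M-V/def2-TZVP on geometries from B3LYP-D3(BJ)/def2-SVP in the gas phase wherever nothing else is named, with each barrier counted from the reactant at its lowest located minimum.

The climb comes out as a barrier of 5.1 kcal/mol in electronic energy above the reactant at its lowest located minimum at ωB97M-V/def2-TZVP//B3LYP-D3(BJ)/def2-SVP in the gas phase. The step ends at a reaction energy of -39.5 kcal/mol in electronic energy between the separate, relaxed molecules of the two sides at ωB97M-V/def2-TZVP//B3LYP-D3(BJ)/def2-SVP in the gas phase.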